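Take the structures as drawn and look at what sits on the reacting atoms: `COC(=O)[C:7]1=[C:9](c2cc(F)cc(F)c2)[C@H:5]2O[C@@H:1]1[CH:3]=[CH:2]2>>COC(=O)[C:7]#[C:9]c1cc(F)cc(F)c1.o1[cH:5][cH:2][cH:3][cH:1]1`. The step drawn here, read from left to right, is a retro-Diels-Alder loss of an alkyne from a 7-oxanorbornadiene to a furan. What does C7 carry? The ester group, a methyl ester bonded through its carbonyl carbon. And C9? A difluorophenyl group, a benzene ring bonded to C9 with its two fluorine atoms meta to that ring carbon and meta to each other. C7 and C9 share a double bond, and each of them bears that one substituent. Now look at their neighbours. C1 and C5 are the bridgehead carbons: each bears one hydrogen and the ring oxygen, and that oxygen links the two of them. C1 is bonded to C7 and C3, while C5 is bonded to C9 and C2. C2 and C3 each bear one hydrogen and share the other carbon-carbon double bond of the molecule. The six carbons C1, C7, C9, C5, C2 and C3 make up a six-membered ring, and the oxygen spans it between C1 and C5. Which bonds must change? Two bonds break, C5-C9 and C1-C7. What becomes of C7 and C9? C7-C9 rises to a triple bond, and you have the alkyne, with the ester group on C7 and the difluorophenyl group on C9. What about the other fragment? C5-C2 rises to a double bond, C3-C1 rises to a double bond, and C2-C3 drops to a single bond. The oxygen, still bonded to C1 and C5, now stands in the five-membered furan ring, where each of those four carbons bears one hydrogen. The geometries come from B3LYP-D3(BJ)/def2-SVP; the barriers, electronic energies in the gas phase, count from the reactant at its lowest located minimum. From M06-2X/def2-TZVP to ωB97M-V/def2-TZVP this step's barrier goes from 37.1 kcal/mol to 41.4 kcal/mol: by +4.3 kcal/mol. Of its class 153 steps are computed alike: for them that move has a median of +3.8 kcal/mol, and eight of ten lie between +3.4 kcal/mol and +4.3 kcal/mol: this step lies at the upper edge of that span. The barrier at M06-2X/def2-TZVP with the class's median added came within 0.5 kcal/mol of the barrier at ωB97M-V/def2-TZVP in eight of ten or more of these steps: allow for as much on a next step of the class. This step's own sum, 40.9 kcal/mol, misses its barrier at ωB97M-V/def2-TZVP by 0.5 kcal/mol: within the allowance.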